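`C/[CH:6]=[CH:5]\[C:9](=[CH2:1])[N:3](O)O`

Which bonds have to be made and broken? Look at N3-C6 and C5-C6 in this reaction: `C/[CH:6]=[CH:5]\[C:9](=[CH2:1])[N:3](O)O>>C[C@@H:6]1[CH-:5][C:9](=[CH2:1])[N+:3]1(O)O`. In this step a carbon-nitrogen bond forms and a carbon-carbon double bond becomes a single bond; the steps of its class, steps that start from one molecule, taken from a public data set and computed anew, all share this pattern of bonds between the same elements. Membership goes by the changing bonds and by which of them share an atom, not by what else the molecule bears; the largest member has 10 non-hydrogen atoms.

What do you have at the start? An open chain with two carbon-carbon double bonds, C5-C6 and C9-C1, joined through the single bond C9-C5. C1 is a methylene end. C6 bears one hydrogen and a methyl group, and C5 bears one hydrogen. The C5-C6 double bond is cis as drawn, with the methyl group and C9 on the same side of it. C9 carries the nitrogen, N3, and that nitrogen bears two hydroxy groups and no formal charge.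

What has to happen at these atoms? N3-C6 forms, between the nitrogen and the carbon that holds the methyl group. C5-C6 drops to a single bond. Does any bond break outright? None does.

And what is new in the product? A four-membered ring of N3, C6, C5 and C9, with the methylene group outside it on C9. N3 now bears four single bonds and a formal positive charge, C5 bears one hydrogen and a formal negative charge, and C6 is a stereocentre.

The two barriers are taken from the minimum at the reactant end of the path; one level serves throughout, B3LYP-D3(BJ)/def2-SVP, for geometries and harmonic frequencies too; free energies are for an ideal gas at 1 atm, 298.15 K; in this class one molecule passes through the saddle point. A free energy of activation holds more than the electronic barrier: the changes in zero-point energy and thermal enthalpy, and the entropy change times minus the temperature. A correction of -2.1 kcal/mol leads from this step's barrier of 64.9 kcal/mol in electronic energy to 62.8 kcal/mol in free energy. The class is counted over 77 steps: their median correction is -1.3 kcal/mol, and four in five of them fall between -2.6 kcal/mol and 0.0 kcal/mol; the step told here lies inside that range. To estimate a further step of this class, take 1.3 kcal/mol off its electronic barrier and expect to be within 1.3 kcal/mol, as for at least four in five counted steps. Here: 64.9 kcal/mol less 1.3 kcal/mol leaves 63.6 kcal/mol, against 62.8 kcal/mol computed: 0.8 kcal/mol apart, inside the margin.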